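The forecaster's first thought on seeing `CCN(C)CON` was that an ethyl group would have to hop from nitrogen to oxygen while the molecule comes apart. Written with labels the step is `C[N:2]([CH2:9][O:3]N)[CH2:6]C>>C[N:2]=[CH2:9].C[CH2:6][O:3]N`. As drawn, C6-N2 breaks, C6-O3 forms, C9-O3 breaks, and C9-N2 rises to a double bond. The products are the imine `[CH2:9]=[N:2]C` and the ethoxyamine `C[CH2:6][O:3]N`. The four reacting atoms N2, C9, O3 and C6 make up a ring of four at the saddle point.

The forecaster reasoned that a saturated carbon bridging two partners in so small a ring would overlap poorly with both. It thought that the nitrogen lone pair should help push the oxygen off the methylene carbon. It also reasoned that a primary carbon would find nothing to steady any charge building on it. From this the forecaster concluded that the barrier should be costly compared with a simple rotation or proton shift, and it put a figure on it.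

On the energy balance the forecaster argued that the bonds given up and the bonds gained should come close to cancelling, with the product side expected to stand somewhat above the reactant. The forecaster inferred that the transition state should therefore be central. For the geometry it expected a long forming contact between the ethyl carbon and oxygen. It expected the breaking bond between the methylene carbon and oxygen to be stretched as well, and it thought that both would be partial to a like extent.

Now to what the calculation gives, geometry to begin with. The four-membered ring at the saddle point shows C6-O3 at 2.11 Å and C6-N2 at 2.32 Å and C9-O3 at 1.73 Å at the transition state. To judge how much bonding is left, a definition is needed: by bond order is meant the Wiberg bond order in the IAO basis, by charge the IAO charge, at B3LYP-D3(BJ)/def2-SVP on the data set's geometries. Around the migrating carbon the calculation gives C6-O3 with a bond order of 0.38 at the transition state and C6-N2 with a bond order of 0.37. On the methylene side it gives C9-O3 with a bond order of 0.54 and C9-N2 with a bond order of 1.43. The two bonds to oxygen are thus less alike than the forecaster expected, with C9-O3 shorter and higher in bond order than C6-O3. On the two bonds to the ethyl carbon: at the transition state, C6-N2 is further along than C6-O3. For the whole set of bonds, on average the three forming and breaking bonds stand at 48% of their change in bond order at the transition state.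

The question left is what this costs. A word on conventions: unless something else is named, an energy here is an electronic energy at B3LYP-D3/TZVP in the gas phase, and a barrier is counted from the reactant as the data set optimised it on its own. The RGD1 data set reports no path followed from this saddle point at a DFT level; it assigned the saddle point to this reaction with a trained classifier; the energies, at B3LYP-D3/TZVP, are the set's own, and the bond orders and charges are ours, at B3LYP-D3(BJ)/def2-SVP on the set's geometries. The calculation gives a barrier in electronic energy at B3LYP-D3/TZVP in the gas phase (above the reactant as the data set optimised it on its own) that comes to 82.4 kcal/mol. For the balance between the two sides it gives a reaction energy in electronic energy at B3LYP-D3/TZVP in the gas phase (between the molecules of the two sides, each as the data set optimised it on its own) that comes to 19.0 kcal/mol. The way back has a 63.4 kcal/mol reverse barrier in electronic energy at B3LYP-D3/TZVP in the gas phase (above the separate products, each as the data set optimised it on its own).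

That leaves the verdicts, item by item. On the barrier: the blind forecast of 58.0 kcal/mol for the barrier in electronic energy at B3LYP-D3/TZVP in the gas phase (above the reactant as the data set optimised it on its own) was 24.4 kcal/mol too low. On the look of the saddle point: the blind forecast that the transition state would be central holds: this is a central transition state. On the forming bond: the blind forecast of 2.05 Å for C6-O3 at the transition state was 0.06 Å too short, which counts as a hit. On the breaking bond to oxygen: the forecast of 1.90 Å for C9-O3 was 0.17 Å too long.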